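`CC(C)[C:7](C)=[C:4]=O.FC(F)[CH:9]=[O:1]`

Notes to self, ketene plus aldehyde step.

Two bonds have to be made, C7-C9 and C4-O1. C7-C4 drops to a single bond. C9-O1 drops to a single bond as well. Neither of these two breaks outright, since each pair of atoms stays joined. The reactants are the ketene `C[C:7](=[C:4]=O)C(C)C` and the aldehyde `[O:1]=[CH:9]C(F)F`. In the ketene, C7 carries a methyl group and an isopropyl group, and C4 sits between C7 and its own oxygen. In the aldehyde, C9 carries the difluoromethyl group and a hydrogen, and O1 is the carbonyl oxygen. The product `CC(C)[C@:7]1(C)[C:4](=O)[O:1][C@@H:9]1C(F)F` has a four-membered ring made of C7, C4, O1 and C9, and C4 keeps its other oxygen as a carbonyl group outside the ring.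

The saddle point of this step and the minima on both sides were optimised at B3LYP-D3(BJ)/def2-SVP. Every other level in these notes is a single point on those geometries. Note to self: a barrier here is always a barrier at some level, so each one gets written down with its level attached.

Open questions. What does going to M06-2X/6-31G(d) do to the barrier? What does going to M06-2X/def2-TZVP do to it? How high is the barrier at each of the three levels, and what is the reaction energy at each?

Convention for these notes: unless something else is named, an energy here is an electronic energy at B3LYP-D3(BJ)/def2-SVP in the gas phase, and a barrier is counted from the separated molecules.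

Shifts go down before barriers. In the calculation, set against B3LYP-D3(BJ)/def2-SVP, M06-2X/6-31G(d)//B3LYP-D3(BJ)/def2-SVP moves the barrier, counted from the separated molecules, by 0.4 kcal/mol, which counts as about the same, both in electronic energy in the gas phase. Now the remaining level. On the computed energies, set against B3LYP-D3(BJ)/def2-SVP, M06-2X/def2-TZVP//B3LYP-D3(BJ)/def2-SVP raises the barrier, counted from the separated molecules, by 4.2 kcal/mol, both in electronic energy in the gas phase.

Then the barriers themselves, in the same order of levels. As computed, on the geometries optimised at B3LYP-D3(BJ)/def2-SVP, the saddle point's and those of the minima on both sides, the barrier in electronic energy above the separated molecules in the gas phase comes to 19.7 kcal/mol at B3LYP-D3(BJ)/def2-SVP, 20.1 kcal/mol at M06-2X/6-31G(d) and 23.8 kcal/mol at M06-2X/def2-TZVP.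

Now the other end of the step, the four-membered ring product against the separate ketene and aldehyde. The calculation has a reaction energy of -39.8 kcal/mol in electronic energy between the separate, relaxed molecules of the two sides at B3LYP-D3(BJ)/def2-SVP in the gas phase. Next comes a reaction energy of -44.5 kcal/mol in electronic energy between the separate, relaxed molecules of the two sides at M06-2X/6-31G(d)//B3LYP-D3(BJ)/def2-SVP in the gas phase. The third entry for this step is a reaction energy of -36.6 kcal/mol in electronic energy between the separate, relaxed molecules of the two sides at M06-2X/def2-TZVP//B3LYP-D3(BJ)/def2-SVP in the gas phase.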